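What has to happen to the bonds in `COC(=O)c1ccc([C@H:5]2[CH:3]=[CH:7][CH2:9][O:4][S@:6]2=O)cc1>>COC(=O)c1ccc(/[CH:5]=[CH:3]/[CH:7]=[CH2:9])cc1.O=[S:6]=[O:4]`, and how much do I allow for when I read its barrier?

Two bonds have to break, C5-S6 and C9-O4, and four more have to change order: C5-C3, C7-C9 and O4-S6 each rise to a double bond, while C3-C7 drops to a single bond. As drawn, from left to right, this step is a retro-hetero-Diels-Alder loss of sulfur dioxide from a sultine to a diene.

Let us take the reactant slowly. It holds a six-membered ring of four carbons, one oxygen and one sulfur. Walk round it from C5: C5 is joined to C3, C3 is double-bonded to C7, C7 is joined to C9, C9 to O4, O4 to S6, and S6 is joined back to C5. C5 carries one hydrogen and a benzene ring, and that benzene ring bears a methyl ester group at the position opposite C5. C3 and C7 each carry one hydrogen, and C9 is a methylene carbon with two hydrogens. S6 also bears a doubly bonded oxygen outside the ring, and that bond stays double on both sides of the arrow. C5 and S6 are both drawn as stereocentres.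

The bonds C5-S6 and C9-O4 sit on either side of O4-S6, so with both broken the ring comes apart into two molecules. The diene carries the benzene ring on C5, with the C5-C3 double bond drawn trans, and C9 ends the chain as a methylene; S6 bears O4 and the second oxygen in sulfur dioxide.

The geometries come from B3LYP-D3(BJ)/def2-SVP; the barriers, electronic energies in the gas phase, count from the reactant at its lowest located minimum. Between B3LYP-D3(BJ)/def2-SVP and B3LYP-D3(BJ)/def2-TZVP this step's barrier moves by -4.5 kcal/mol: from 18.2 kcal/mol to 13.7 kcal/mol. Among the 78 steps of its class computed alike the median move is -4.6 kcal/mol; between -5.3 kcal/mol and -3.2 kcal/mol lie eight of ten: this step lies inside that span. In eight of ten or more of these steps the class's median, added to the barrier at B3LYP-D3(BJ)/def2-SVP, gave the barrier at B3LYP-D3(BJ)/def2-TZVP to within 1.4 kcal/mol: on a next step of the class computed alike allow for that much. On this step itself 18.2 kcal/mol with the median added gives 13.6 kcal/mol, 0.1 kcal/mol from the 13.7 kcal/mol at B3LYP-D3(BJ)/def2-TZVP: within that allowance.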